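`CCC[C:7]#[N+:6][S-:9].c1csc([C:8]#[CH:5])c1`

A propyl group sits on C7 and a thiophene ring sits on C8 in `CCC[C:7]#[N+:6][S-:9].c1csc([C:8]#[CH:5])c1>>CCC[c:7]1[n:6][s:9][cH:5][c:8]1-c1cccs1`.

The step drawn here, read from left to right, is a 1,3-dipolar cycloaddition of a nitrile sulfide to an alkyne.

What is the nitrile sulfide as drawn? It is a chain of three reacting atoms, C7, N6 and S9. C7 carries the propyl group and a triple bond to N6. N6 bears the formal positive charge. S9, bound to N6 and to nothing else, bears the formal negative charge.

What is the alkyne as drawn? Its triple bond is C8-C5. C5 is the terminal carbon and bears one hydrogen. C8 bears the thiophene, attached through the ring carbon next to the ring sulfur. The thiophene is a five-membered ring with one sulfur atom, and none of its atoms stands among the labelled ones.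

Which bonds form? Two of them: C7-C8 joins the carbon with the propyl group to the carbon with the thiophene, and S9-C5 joins the sulfur end of the nitrile sulfide to the terminal carbon of the alkyne. No bond breaks.

Which bonds change order? C7-N6 and C8-C5 do. Each is drawn triple in its reactant, and each is a ring bond in the product.

What is new in the product? It holds a five-membered isothiazole ring of C7, N6, S9, C5 and C8. On this ring C7 bears the propyl group, C8 the thiophene and C5 its hydrogen, while N6 and S9 carry no formal charge.

B3LYP-D3(BJ)/def2-SVP, gas phase, for energies, geometries and harmonic frequencies alike; in this class two molecules meet at the saddle point, and both barriers count from the separated molecules. Vibrations keep half a quantum each even at absolute zero: the zero-point energy; its change on the way to the saddle point goes into the barrier. The barrier goes from 5.4 kcal/mol in electronic energy to 6.0 kcal/mol with zero-point energy: by +0.6 kcal/mol. 337 reactions of the class are counted: their median correction is +0.5 kcal/mol, and four of five run from +0.3 kcal/mol to +0.8 kcal/mol. A margin of 0.3 kcal/mol around the electronic barrier plus 0.5 kcal/mol took in at least four in five of these reactions: keep it for a further reaction. Here: 5.4 kcal/mol plus 0.5 kcal/mol makes 5.9 kcal/mol, against 6.0 kcal/mol computed: 0.1 kcal/mol apart, inside the margin.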